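Start with what is attached at the reacting atoms in `[CH:9]#[N+:7][NH-:1].CCO[C:2]#[CH:8]>>CCO[c:2]1[nH:1][n:7][cH:9][cH:8]1`. As drawn, from left to right, this step is a 1,3-dipolar cycloaddition of a nitrile imine to an alkyne. Both ends of the nitrile imine carry a hydrogen, one on C9 and one on N1. C9 is tied to N7 by a triple bond, N7 bears a formal plus charge and N1 a formal minus charge. The alkyne is ethoxyacetylene: its triple bond C8-C2 has the ethoxy group on C2, attached through oxygen, and a hydrogen on C8. On the right stands one neutral molecule, a pyrazole with a ring of five atoms. Two bonds form: C9-C8 joins the carbon end of the nitrile imine to the alkyne carbon that bears hydrogen, and N1-C2 joins its nitrogen end to the carbon that bears the ethoxy group. C9-N7 and C8-C2 are triple on the left; with the ring drawn in alternating bonds, each is a double bond on the right. The formal charges on N7 and N1 are gone as well. Throughout this class two molecules become one; energies, geometries and harmonic frequencies alike come from B3LYP-D3(BJ)/def2-SVP, gas phase; the two reaction energies told here are taken between the separate, relaxed molecules of the two sides, as the product side's energy less the reactant side's; each species counts as an ideal gas at 1 atm, 298.15 K. For this step the calculation gives a reaction energy of -116.9 kcal/mol in electronic energy and of -97.4 kcal/mol in free energy: its correction is +19.5 kcal/mol. +14.2 kcal/mol is the entropy term by itself: two freely moving molecules have become one, which trades translation and rotation for vibration; the remaining +5.3 kcal/mol of the correction comes from zero-point energy and thermal enthalpy. Over 22,021 computed steps of every class in which two molecules become one (up to 28 non-hydrogen atoms), the correction has a median of +18.1 kcal/mol, and four in five lie between +16.1 kcal/mol and +19.7 kcal/mol; so a step of no known class is estimated by its electronic reaction energy plus 18.1 kcal/mol, with 2.0 kcal/mol as the margin. That margin comes from the classes counted, most of them cycloadditions, and does not hold for every class: many steps that join two molecules add only about 15 kcal/mol. For the 384 steps counted in this class alone the correction has a median of +20.0 kcal/mol and spans +18.5 kcal/mol to +21.5 kcal/mol in four cases of five; this step's own correction lies inside that range. The class's rule gives a further step's reaction energy in free energy as its electronic reaction energy plus 20.0 kcal/mol, give or take 1.5 kcal/mol (how far that range reaches from its median); neither margin says how accurate a reaction energy is at this level: each measures the spread of the correction. Here the rule by the count of molecules yields -98.8 kcal/mol and the calculation -97.4 kcal/mol: a gap of 1.4 kcal/mol, inside that rule's margin of 2.0 kcal/mol. With the class known, -116.9 kcal/mol plus 20.0 kcal/mol comes to -96.9 kcal/mol, which leaves 0.5 kcal/mol to the computed -97.4 kcal/mol, inside the class's margin of 1.5 kcal/mol; the nearer estimate is the class's.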